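`CCS[Si:3]C.C1CC1[SiH3:8]`

How high is the barrier of this silicon step, and how much does that number depend on the level of theory?

Good question, and the place to begin is the drawing, before any energy. Si3 is a silicon atom with two groups on it: a methyl group and an ethyl group attached through sulfur. Si8 belongs to the other molecule; it carries a three-membered carbon ring and three hydrogens, and the hydrogen named H8 is one of those three. Here is the reaction as drawn: `CCS[Si:3]C.C1CC1[SiH3:8]>>CCS[Si@H:3](C)[SiH2:8]C1CC1`. Compare the two sides atom by atom. Si3-Si8 is a new bond, Si3-H8 is a new bond, and Si8-H8 breaks, so H8 changes its silicon partner and Si3 ends up with four neighbours.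

The step drawn here, read from left to right, is an insertion of a silylene into the Si-H bond of a hydrosilane. The silylene in this step bears a group bonded through sulfur on its silicon.

That leaves three things open. How high is the saddle point above the two separate molecules? What is the energy of the whole step? And how far do those two numbers differ from level to level?

The saddle point and the minima on both sides were optimised at B3LYP-D3(BJ)/def2-SVP, and every other level here is a single point on those geometries. The setting, unless another is named: electronic energy, B3LYP-D3(BJ)/def2-SVP, the gas phase, with a barrier measured from the separated molecules. The calculation gives a 6.7 kcal/mol barrier at B3LYP-D3(BJ)/def2-SVP in the gas phase, in electronic energy, above the separated molecules. For the whole step it has a -39.3 kcal/mol reaction energy at B3LYP-D3(BJ)/def2-SVP in the gas phase, in electronic energy, between the separate, relaxed molecules of the two sides.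

Now take the other levels one at a time, starting with B3LYP-D3(BJ)/6-31G(d). Here we meet an 8.1 kcal/mol barrier at B3LYP-D3(BJ)/6-31G(d)//B3LYP-D3(BJ)/def2-SVP in the gas phase, in electronic energy, above the separated molecules. Beside it stands a -39.2 kcal/mol reaction energy at B3LYP-D3(BJ)/6-31G(d)//B3LYP-D3(BJ)/def2-SVP in the gas phase, in electronic energy, between the separate, relaxed molecules of the two sides. Going from B3LYP-D3(BJ)/def2-SVP to B3LYP-D3(BJ)/6-31G(d)//B3LYP-D3(BJ)/def2-SVP, in electronic energy in the gas phase, raises the barrier, counted from the separated molecules, by 1.4 kcal/mol.

Next come two levels that share a functional and differ in basis set, and we take them in turn. The first single point of this pair yields a 7.6 kcal/mol barrier at M06-2X/6-311+G(d,p)//B3LYP-D3(BJ)/def2-SVP in the gas phase, in electronic energy, above the separated molecules. The whole step there comes with a -38.0 kcal/mol reaction energy at M06-2X/6-311+G(d,p)//B3LYP-D3(BJ)/def2-SVP in the gas phase, in electronic energy, between the separate, relaxed molecules of the two sides. Going from B3LYP-D3(BJ)/def2-SVP to M06-2X/6-311+G(d,p)//B3LYP-D3(BJ)/def2-SVP, in electronic energy in the gas phase, moves the barrier, counted from the separated molecules, by 0.9 kcal/mol: the two values count as about the same.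

With the second basis set, the computed values are a 6.6 kcal/mol barrier at M06-2X/def2-TZVP//B3LYP-D3(BJ)/def2-SVP in the gas phase, in electronic energy, above the separated molecules and a -37.4 kcal/mol reaction energy at M06-2X/def2-TZVP//B3LYP-D3(BJ)/def2-SVP in the gas phase, in electronic energy, between the separate, relaxed molecules of the two sides. Going from B3LYP-D3(BJ)/def2-SVP to M06-2X/def2-TZVP//B3LYP-D3(BJ)/def2-SVP, in electronic energy in the gas phase, moves the barrier, counted from the separated molecules, by 0.1 kcal/mol: the two values count as about the same.

One level remains. For the saddle point it delivers a 6.1 kcal/mol barrier at ωB97X-D/def2-SVP//B3LYP-D3(BJ)/def2-SVP in the gas phase, in electronic energy, above the separated molecules. The two sides of the step stand at a -41.9 kcal/mol reaction energy at ωB97X-D/def2-SVP//B3LYP-D3(BJ)/def2-SVP in the gas phase, in electronic energy, between the separate, relaxed molecules of the two sides. Going from B3LYP-D3(BJ)/def2-SVP to ωB97X-D/def2-SVP//B3LYP-D3(BJ)/def2-SVP, in electronic energy in the gas phase, moves the barrier, counted from the separated molecules, by 0.6 kcal/mol: the two values count as about the same.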